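Reading this as someone who has to make the compound, I start with the drawing: `Clc1ccc([N:6]=[N+:1]=[N-:7])cc1.COC(=O)[C:9]#[N:3]>>COC(=O)[c:9]1[n:6](-c2ccc(Cl)cc2)[n:1][n:7][n:3]1`. On the left stands an azide whose N6 carries a benzene ring, with a chlorine at the ring position opposite. N1 is the middle nitrogen of the azide and N7 its open end. The other molecule is small: a cyano group, C9 and N3, with a methyl ester group bonded directly to C9. So one reacting carbon bears the ester group, and one reacting nitrogen bears the chlorinated ring. On the right, everything has become one molecule. The product holds a five-membered ring of four nitrogens and one carbon, with the ester group on that carbon and the chlorinated ring on the neighbouring nitrogen. Two bonds form: N6-C9 and N7-N3. The step drawn here, read from left to right, is a 1,3-dipolar cycloaddition of an organic azide to a cyano group.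

What I want from the calculation is a height for this step. The saddle point and the minima on both sides were optimised at B3LYP-D3(BJ)/def2-SVP in gas phase, and every other level is a single point on those same geometries. How high is the barrier at the geometry's own level? What does exchanging only the level do to that number, and by how much? And what reaction energy goes with each level? Unless something else is named, an energy here is an electronic energy at B3LYP-D3(BJ)/def2-SVP in the gas phase and a barrier is counted from the separated molecules.

Three other levels stand beside the geometry's own, and the shifts come ahead of the barriers themselves. Begin with the level on the smaller-looking name, the one that carries no dispersion term in its title. In electronic energy in the gas phase, the change from B3LYP-D3(BJ)/def2-SVP to B3LYP/6-31G(d)//B3LYP-D3(BJ)/def2-SVP raises the barrier, counted from the separated molecules, by 5.9 kcal/mol. The next swap keeps the functional and exchanges one basis set for another. In electronic energy in the gas phase, the change from B3LYP-D3(BJ)/def2-SVP to B3LYP-D3(BJ)/def2-TZVP//B3LYP-D3(BJ)/def2-SVP raises the barrier, counted from the separated molecules, by 3.8 kcal/mol. The third swap does the opposite: the basis set stays and the functional is exchanged. In electronic energy in the gas phase, the change from B3LYP-D3(BJ)/def2-SVP to PBE0-D3(BJ)/def2-SVP//B3LYP-D3(BJ)/def2-SVP moves the barrier, counted from the separated molecules, by 0.7 kcal/mol: the two values count as about the same.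

Now the barriers themselves, in the same order, with the geometry's own level at the head. Level after level on the same structures (the saddle point and the minima on both sides, from B3LYP-D3(BJ)/def2-SVP), the barrier in electronic energy above the separated molecules in the gas phase reads 17.5 kcal/mol at B3LYP-D3(BJ)/def2-SVP, 23.4 kcal/mol at B3LYP/6-31G(d), 21.3 kcal/mol at B3LYP-D3(BJ)/def2-TZVP and 16.8 kcal/mol at PBE0-D3(BJ)/def2-SVP.

That leaves the other end of the path, the ring product against the two starting molecules. At the geometry's own level, the calculation has a reaction energy of -31.8 kcal/mol at B3LYP-D3(BJ)/def2-SVP in the gas phase, in electronic energy, between the separate, relaxed molecules of the two sides. Next stands a reaction energy of -27.3 kcal/mol at B3LYP/6-31G(d)//B3LYP-D3(BJ)/def2-SVP in the gas phase, in electronic energy, between the separate, relaxed molecules of the two sides. After that comes a reaction energy of -25.4 kcal/mol at B3LYP-D3(BJ)/def2-TZVP//B3LYP-D3(BJ)/def2-SVP in the gas phase, in electronic energy, between the separate, relaxed molecules of the two sides. Last comes a reaction energy of -40.8 kcal/mol at PBE0-D3(BJ)/def2-SVP//B3LYP-D3(BJ)/def2-SVP in the gas phase, in electronic energy, between the separate, relaxed molecules of the two sides.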